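In `O=[C:5]=[C:2](F)F.CC(C)(F)[C:9]#[CH:7]>>CC(C)(F)[C:9]1=[CH:7][C:2](F)(F)[C:5]1=O`, which bonds change, and how high is the barrier at each level of theory?

Start with the bonds. Two new ones have to be made, C2-C7 and C5-C9. In the ketene, C5 carries the oxygen and C2 carries both fluorines. In the alkyne, C7 carries the hydrogen and C9 carries the carbon with two methyl groups and a fluorine. C2-C5 is a double bond on the left; it drops to a single bond. C9-C7 is a triple bond on the left and stands as a double bond in the product. Read round the product and you meet C2, C5, C9 and C7, a ring of four atoms with the oxygen on C5.

The step drawn here, read from left to right, is a [2+2] cycloaddition of a ketene with an alkyne to a cyclobutenone.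

The saddle point and the minima on both sides were optimised at B3LYP-D3(BJ)/def2-SVP, and every other level here is a single point on those geometries. So there are two things to ask. How high is the saddle point at the level of its own optimisation? And what number does each other level give for it?

The setting, unless another is named: electronic energy, B3LYP-D3(BJ)/def2-SVP, the gas phase, with a barrier measured from the separated molecules.

The calculation finds a barrier that comes to 2.8 kcal/mol above the separated molecules, in electronic energy at B3LYP-D3(BJ)/def2-SVP in the gas phase. For the complete step, from the two starting molecules to the ring, it has a reaction energy of -76.5 kcal/mol between the separate, relaxed molecules of the two sides, in electronic energy at B3LYP-D3(BJ)/def2-SVP in the gas phase.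

Now keep the structures and take the next single point. This one yields a barrier that comes to 3.9 kcal/mol above the separated molecules, in electronic energy at M06-2X/6-31G(d)//B3LYP-D3(BJ)/def2-SVP in the gas phase. For the complete step it yields a reaction energy of -79.3 kcal/mol between the separate, relaxed molecules of the two sides, in electronic energy at M06-2X/6-31G(d)//B3LYP-D3(BJ)/def2-SVP in the gas phase. What is the shift for the saddle point? In electronic energy in the gas phase, the change from B3LYP-D3(BJ)/def2-SVP to M06-2X/6-31G(d)//B3LYP-D3(BJ)/def2-SVP raises the barrier, counted from the separated molecules, by 1.1 kcal/mol.

That leaves one more single point, again on the same structures. Here the computed result is a barrier that comes to 7.4 kcal/mol above the separated molecules, in electronic energy at M06-2X/def2-TZVP//B3LYP-D3(BJ)/def2-SVP in the gas phase. For the complete step the result is a reaction energy of -72.6 kcal/mol between the separate, relaxed molecules of the two sides, in electronic energy at M06-2X/def2-TZVP//B3LYP-D3(BJ)/def2-SVP in the gas phase. And the shift against the level of the optimisation? In electronic energy in the gas phase, the change from B3LYP-D3(BJ)/def2-SVP to M06-2X/def2-TZVP//B3LYP-D3(BJ)/def2-SVP raises the barrier, counted from the separated molecules, by 4.6 kcal/mol.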